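Question: how high is the barrier of the step `C[CH2:9][CH2:3][Se@:8](C)=[O:6]>>C[CH:9]=[CH2:3].C[Se:8][OH:6]`, and how does that number move when the level of theory is changed?

Five bonds have to be dealt with. H9-O6 forms, H9-C9 breaks, C3-Se8 breaks, C9-C3 rises to a double bond, and Se8-O6 drops to a single bond. The reactant `C[CH2:9][CH2:3][Se@:8](C)=[O:6]` carries a selenium atom, Se8, that is bonded to a methyl group, to the oxygen O6 and to the methylene carbon C3. C3 is joined to C9, and C9 holds the hydrogen H9. The chain O6, Se8, C3, C9, H9 thus links the oxygen to the hydrogen that it has to take up. At the saddle point these reacting atoms form a ring of five atoms. The products are propene, `[CH2:3]=[CH:9]C`, and the selenium fragment `C[Se:8][OH:6]`, in which O6 now bears the former H9.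

The saddle point and the minima on both sides were optimised at B3LYP-D3(BJ)/def2-SVP; every other level is a single point on those geometries. One convention comes in front of the energies: unless something else is named, an energy here is an electronic energy at B3LYP-D3(BJ)/def2-SVP in the gas phase, and a barrier is counted from the reactant at its lowest located minimum. How high is the climb at the geometry's own level, and where do the products lie? The calculation gives a barrier of 18.7 kcal/mol in electronic energy above the reactant at its lowest located minimum at B3LYP-D3(BJ)/def2-SVP in the gas phase. For the two sides it gives a reaction energy of 1.2 kcal/mol in electronic energy between the separate, relaxed molecules of the two sides at B3LYP-D3(BJ)/def2-SVP in the gas phase.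

What does the dispersion term do to the barrier? Its removal leaves a barrier of 18.3 kcal/mol in electronic energy above the reactant at its lowest located minimum at B3LYP/def2-SVP//B3LYP-D3(BJ)/def2-SVP in the gas phase. By the calculation, at B3LYP-D3(BJ)/def2-SVP, in electronic energy, the D3(BJ) dispersion term moves the barrier, counted from the reactant at its lowest located minimum, by 0.4 kcal/mol, which counts as about the same.

Next, the functional is kept and the basis set is changed. The calculation gives a barrier of 21.2 kcal/mol in electronic energy above the reactant at its lowest located minimum at B3LYP-D3(BJ)/def2-TZVP//B3LYP-D3(BJ)/def2-SVP in the gas phase. In the calculation, going from B3LYP-D3(BJ)/def2-SVP to B3LYP-D3(BJ)/def2-TZVP//B3LYP-D3(BJ)/def2-SVP, in electronic energy in the gas phase, raises the barrier, counted from the reactant at its lowest located minimum, by 2.5 kcal/mol. The reaction energy there comes out as a reaction energy of 1.3 kcal/mol in electronic energy between the separate, relaxed molecules of the two sides at B3LYP-D3(BJ)/def2-TZVP//B3LYP-D3(BJ)/def2-SVP in the gas phase.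

Now the other functional, beginning with the basis set of the geometry. The calculation gives a barrier of 21.9 kcal/mol in electronic energy above the reactant at its lowest located minimum at M06-2X/def2-SVP//B3LYP-D3(BJ)/def2-SVP in the gas phase. As the calculation has it, going from B3LYP-D3(BJ)/def2-SVP to M06-2X/def2-SVP//B3LYP-D3(BJ)/def2-SVP, in electronic energy in the gas phase, raises the barrier, counted from the reactant at its lowest located minimum, by 3.2 kcal/mol. Between the two sides it gives a reaction energy of -2.5 kcal/mol in electronic energy between the separate, relaxed molecules of the two sides at M06-2X/def2-SVP//B3LYP-D3(BJ)/def2-SVP in the gas phase.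

What remains is this second functional with the second basis set. The calculation gives a barrier of 25.6 kcal/mol in electronic energy above the reactant at its lowest located minimum at M06-2X/def2-TZVP//B3LYP-D3(BJ)/def2-SVP in the gas phase, and for the two sides a reaction energy of 0.3 kcal/mol in electronic energy between the separate, relaxed molecules of the two sides at M06-2X/def2-TZVP//B3LYP-D3(BJ)/def2-SVP in the gas phase. According to the calculation, going from B3LYP-D3(BJ)/def2-SVP to M06-2X/def2-TZVP//B3LYP-D3(BJ)/def2-SVP, in electronic energy in the gas phase, raises the barrier, counted from the reactant at its lowest located minimum, by 6.9 kcal/mol.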